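Start with what is drawn. The diene `C[C:6]([CH:8]=[CH2:7])=[CH2:2]` meets the alkyne `N#C[C:5]#[C:4]C#N`, which carries a cyano group on each of its reacting carbons C5 and C4. The ends of the diene are the methylene carbons C7 and C2. C7-C5 forms and C2-C4 forms, and the product `CC1=CCC(C#N)=C(C#N)C1` is a ring of six atoms. The second reaction uses `F[C:6]([CH:8]=[CH2:7])=[CH2:2]` and gives `N#C[C:5]1=[C:4](C#N)[CH2:2][C:6](F)=[CH:8][CH2:7]1`. The one thing changed is the group on C6: methyl in one member, fluoro in the other. C6 takes no new bond itself. It sits next to C2, an atom that does, and on the far side of the diene from C7.

From the structures alone, the forecaster reasoned that only the electronic character of the diene would differ between the two cases. It reasoned that the two cyano groups should make the alkyne hungry for electrons, so that the reaction should respond to whatever the diene can give. The forecaster thought of methyl as a mild donor that would help the diene. Fluorine was expected to pull on the diene through its bond by induction, and its lone pairs were expected to do little for the ends from an inner position. The forecaster concluded that the fluoro diene would be the poorer donor and that the methyl case would have the lower barrier by a clear margin.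

A word on the energies: unless something else is named, an energy here is an electronic energy at ωB97M-V/def2-TZVP on geometries from B3LYP-D3(BJ)/def2-SVP in the gas phase, and a barrier is counted from the separated molecules. On the order of the two barriers, the blind forecast that the methyl member would have the lower barrier holds: the barrier in electronic energy above the separated molecules at ωB97M-V/def2-TZVP//B3LYP-D3(BJ)/def2-SVP in the gas phase for the fluoro member, 17.4 kcal/mol, is higher than that for the methyl member, 15.3 kcal/mol. As for the size of the gap, the blind forecast of 2.0 kcal/mol for the gap by which the methyl member would lie below the other, both barriers taken in electronic energy above the separated molecules at ωB97M-V/def2-TZVP//B3LYP-D3(BJ)/def2-SVP in the gas phase, came out 0.1 kcal/mol too small, which counts as a hit. Set side by side, the barrier in electronic energy above the separated molecules at ωB97M-V/def2-TZVP//B3LYP-D3(BJ)/def2-SVP in the gas phase of the fluoro member lies 2.1 kcal/mol above that of the methyl member.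

Now the two transition states, each a ring of six reacting atoms. In the calculation the transition state is early in both members. The bond next to the changed group is C2-C4, and its partner is C7-C5. In the optimised structures C2-C4 at the transition state of the methyl member, 2.27 Å, is shorter than C7-C5, 2.36 Å, and C7-C5 at the transition state of the fluoro member, 2.37 Å, is longer than C2-C4, 2.26 Å. Across the pair, the two members are about the same in the C7-C5 distance, the C2-C4 distance, the charge on C7, the charge on C5 and the charge on C4, all at the transition state.

Where the step ends comes next: the reaction energy in electronic energy between the separate, relaxed molecules of the two sides at ωB97M-V/def2-TZVP//B3LYP-D3(BJ)/def2-SVP in the gas phase for the methyl member, -72.2 kcal/mol, is lower than that for the fluoro member, -69.9 kcal/mol.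

That leaves C2, the neighbour of the changed group. For the charges, charges are IAO charges and bond orders are Wiberg bond orders in the IAO basis, at B3LYP-D3(BJ)/def2-SVP. On this atom the charge on C2 at the transition state of the fluoro member, -0.29 e, is more negative than that at the transition state of the methyl member, -0.25 e. Which charge on C2 goes with which barrier?

In this pair the lower barrier in electronic energy above the separated molecules at ωB97M-V/def2-TZVP//B3LYP-D3(BJ)/def2-SVP in the gas phase goes with the less negative charge on C2 at the transition state.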